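Bonds to track, read off `COC[C@H](C)[c:1]1[n:8][s:6][c:4](=O)[o:2]1>>COC[C@H](C)[C:1]#[N+:8][S-:6].O=[C:4]=[O:2]`: C1-O2 and S6-C4 break, and none forms between atoms that were apart. As drawn, from left to right, this step is a loss of carbon dioxide from a 1,3,4-oxathiazol-2-one to a nitrile sulfide. Left side: one neutral molecule, a five-membered ring of two carbons and three heteroatoms. Its atoms run C1, N8, S6, C4, O2, and O2 closes back onto C1. C4 carries a carbonyl oxygen outside the ring; that oxygen has no label. C1 carries the side chain, whose attached carbon is a stereocentre bearing one hydrogen, a methyl group and a methoxymethyl group. Right side: two separate molecules. One is the nitrile sulfide, an open chain that ends in S6. Here C1-N8 is a triple bond, N8 has a formal positive charge, and S6 has a formal negative charge, with N8 as its one partner. C1 now has two partners, N8 and the stereocentre carbon. The other molecule is carbon dioxide, with C4 at its centre, bonded to O2 and to the unlabelled oxygen by double bonds. C4-O2 rises to a double bond. By reaction energy is meant the difference between the separate, relaxed molecules of the two sides; both levels are run on one set of geometries, from B3LYP-D3(BJ)/def2-SVP; electronic energies in the gas phase are used throughout. From B3LYP-D3(BJ)/def2-SVP to ωB97M-V/def2-TZVP this step's reaction energy goes from 15.8 kcal/mol to 21.6 kcal/mol, a shift of +5.8 kcal/mol. Within the class, over 261 counted steps, shifts run from +6.1 kcal/mol to +9.0 kcal/mol in eight cases of ten, with a median of +7.5 kcal/mol; among those counted, this step lies under that span. For a further step in this class, the reaction energy at ωB97M-V/def2-TZVP is estimated as the one at B3LYP-D3(BJ)/def2-SVP plus 7.5 kcal/mol, allowing 1.5 kcal/mol (how far that span reaches from its median); it is the shift's spread that the margin measures: how near either level comes to the true value is another matter. For this step the rule yields 15.8 kcal/mol plus 7.5 kcal/mol, that is 23.3 kcal/mol; the value computed at ωB97M-V/def2-TZVP is 21.6 kcal/mol; the two values lie 1.7 kcal/mol apart, outside the margin.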